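`[F:3][C:8][F:6].CC(C)(c1ccc(Cl)cc1)[C:4]#[CH:1]`

Notes to self. Two bonds to make, C8-C1 and C8-C4, and none to break as drawn: `[F:3][C:8][F:6].CC(C)(c1ccc(Cl)cc1)[C:4]#[CH:1]>>CC(C)(c1ccc(Cl)cc1)[C:4]1=[CH:1][C@:8]1([F:3])[F:6]`. As drawn, from left to right, this step is an addition of a singlet carbene to an alkyne (a cyclopropene forms).

C8 is the carbene carbon and carries F3 and F6. C1 is the terminal alkyne carbon with its hydrogen. C4 is the other alkyne carbon, joined to the quaternary carbon that holds two methyl groups and the chlorophenyl ring. C1-C4 is drawn triple on the left and double on the right. C8 ends up bonded to both C1 and C4, so a three-membered ring closes, and both fluorines stay on C8 in the product.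

How high is the saddle point on the way to that ring, and what number does each level put on it? What does the reaction energy come to at each level? And how far does each level stand from the one that produced the structures?

The saddle point and the minima on both sides were optimised at B3LYP-D3(BJ)/def2-SVP in the gas phase. Every other level here is a single point on those structures. The level is B3LYP-D3(BJ)/def2-SVP in the gas phase and the energies are given in electronic energy, unless something else is named; a barrier is counted from the separated molecules.

Start with the barrier on the geometry's own level: the saddle point stands at a barrier of 5.7 kcal/mol in electronic energy above the separated molecules at B3LYP-D3(BJ)/def2-SVP in the gas phase. The single point that leaves out the dispersion term comes to a barrier of 10.1 kcal/mol in electronic energy above the separated molecules at B3LYP/def2-SVP//B3LYP-D3(BJ)/def2-SVP in the gas phase. A change of basis set alone brings a barrier of 4.5 kcal/mol in electronic energy above the separated molecules at B3LYP-D3(BJ)/6-31G(d)//B3LYP-D3(BJ)/def2-SVP in the gas phase. Keeping that basis set and changing the functional brings a barrier of 7.6 kcal/mol in electronic energy above the separated molecules at M06-2X/6-31G(d)//B3LYP-D3(BJ)/def2-SVP in the gas phase. Two single points remain, each with a new functional and a new basis set. The first of them comes to a barrier of 6.1 kcal/mol in electronic energy above the separated molecules at PBE0-D3(BJ)/def2-TZVP//B3LYP-D3(BJ)/def2-SVP in the gas phase. The second comes to a barrier of 12.2 kcal/mol in electronic energy above the separated molecules at ωB97M-V/def2-TZVP//B3LYP-D3(BJ)/def2-SVP in the gas phase.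

Now the reaction energies, in the same order of levels. The home value is a reaction energy of -58.4 kcal/mol in electronic energy between the separate, relaxed molecules of the two sides at B3LYP-D3(BJ)/def2-SVP in the gas phase. Leaving out the dispersion term gives a reaction energy of -54.6 kcal/mol in electronic energy between the separate, relaxed molecules of the two sides at B3LYP/def2-SVP//B3LYP-D3(BJ)/def2-SVP in the gas phase. The change of basis set gives a reaction energy of -56.4 kcal/mol in electronic energy between the separate, relaxed molecules of the two sides at B3LYP-D3(BJ)/6-31G(d)//B3LYP-D3(BJ)/def2-SVP in the gas phase. The change of functional on that basis set gives a reaction energy of -58.9 kcal/mol in electronic energy between the separate, relaxed molecules of the two sides at M06-2X/6-31G(d)//B3LYP-D3(BJ)/def2-SVP in the gas phase. The last two single points give a reaction energy of -60.3 kcal/mol in electronic energy between the separate, relaxed molecules of the two sides at PBE0-D3(BJ)/def2-TZVP//B3LYP-D3(BJ)/def2-SVP in the gas phase and a reaction energy of -50.8 kcal/mol in electronic energy between the separate, relaxed molecules of the two sides at ωB97M-V/def2-TZVP//B3LYP-D3(BJ)/def2-SVP in the gas phase.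

Then the shifts of the barrier, level by level. For the dispersion term on its own, at B3LYP-D3(BJ)/def2-SVP, in electronic energy, the D3(BJ) dispersion term lowers the barrier, counted from the separated molecules, by 4.4 kcal/mol. For the change of basis set, going from B3LYP-D3(BJ)/def2-SVP to B3LYP-D3(BJ)/6-31G(d)//B3LYP-D3(BJ)/def2-SVP, in electronic energy in the gas phase, lowers the barrier, counted from the separated molecules, by 1.2 kcal/mol. For the change of functional on that basis set, going from B3LYP-D3(BJ)/def2-SVP to M06-2X/6-31G(d)//B3LYP-D3(BJ)/def2-SVP, in electronic energy in the gas phase, raises the barrier, counted from the separated molecules, by 1.9 kcal/mol. For the first single point with both changed, going from B3LYP-D3(BJ)/def2-SVP to PBE0-D3(BJ)/def2-TZVP//B3LYP-D3(BJ)/def2-SVP, in electronic energy in the gas phase, moves the barrier, counted from the separated molecules, by 0.4 kcal/mol, which counts as about the same. For the second, going from B3LYP-D3(BJ)/def2-SVP to ωB97M-V/def2-TZVP//B3LYP-D3(BJ)/def2-SVP, in electronic energy in the gas phase, raises the barrier, counted from the separated molecules, by 6.5 kcal/mol.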